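Start at the reactant end of the path, with the two molecules as drawn: `CS(=O)(=O)[N:4]=[N+:1]=[N-:5].C[C:7]1=[CH:2]CCC1=O>>CS(=O)(=O)[N:4]1[N:1]=[N:5][C@@H:2]2CCC(=O)[C@:7]12C`. As drawn, from left to right, this step is a 1,3-dipolar cycloaddition of an azide to an alkene.

On the left stands the azide. N4 carries the methylsulfonyl group, N1 is the middle nitrogen with the formal plus charge, and N5 is the outer nitrogen with the formal minus charge. On the right stands a five-membered ring ketone. Its double bond runs between C7 and C2; C7 carries the methyl group and is joined to the carbonyl carbon, while C2 carries one hydrogen.

Reading across the arrow, two bonds form, N4-C7 and N5-C2, and N4, N1, N5, C2 and C7 end up in a new five-membered ring fused to the old one. C7-C2 drops to a single bond, and N4-N1 drops to a single bond as well. The azide brings three nitrogens in a row, and the two outer ones, N4 and N5, each take on a carbon. The middle nitrogen N1 keeps its two nitrogen neighbours and ends with no carbon attached. In the drawn product, N4 holds the sulfonyl group, N1 and C7, while C7 is a ring-fusion carbon bearing the methyl group, the carbonyl carbon, C2 and N4. C2 keeps its hydrogen and ends bonded to N5.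

Two things matter for planning: where the transition state sits along the path and how high the climb is. What follows is electronic energy at B3LYP-D3(BJ)/def2-SVP in the gas phase, with each barrier counted from the complex of the two partners, wherever nothing else is named. Bond orders are Wiberg bond orders in the IAO basis. Along the path the bonds change in one stage.

Where does the transition state lie? The transition state comes at 44% of the stretch of the path in which the bonds change. What do N4-C7 and N5-C2 look like at that spot? In the calculation, the point at 44% of the stretch of the path in which the bonds change has an electronic energy at B3LYP-D3(BJ)/def2-SVP in the gas phase of 24.2 kcal/mol above the complex of the two partners, with 2.21 Å for N4-C7 (bond order 0.28), 1.96 Å for N5-C2 (0.47). How far have the two forming bonds come there, taken as a pair? The two forming bonds have made 39% of their change in bond order at the transition state, on average: by that measure (under 40% early, over 60% late) it is early; where it lies on the way, in per cent of the stretch, is another measure.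

How high is that climb? The calculation gives a barrier of 24.2 kcal/mol at B3LYP-D3(BJ)/def2-SVP in the gas phase, in electronic energy, above the complex of the two partners, and beside it stands a barrier of 29.1 kcal/mol at ωB97M-V/def2-TZVP//B3LYP-D3(BJ)/def2-SVP in the gas phase, in electronic energy, above the complex of the two partners.

Then look again at N4-C7 and N5-C2. The point at 76% of the stretch of the path in which the bonds change has an electronic energy at B3LYP-D3(BJ)/def2-SVP in the gas phase of 13.5 kcal/mol above the complex of the two partners, with 1.91 Å for N4-C7 (bond order 0.61), 1.58 Å for N5-C2 (0.88). The path goes on beyond the point at 76% of that stretch: the energy there is still 20.2 kcal/mol above the minimum at the product end of the path. The step comes out with a -6.7 kcal/mol reaction energy at B3LYP-D3(BJ)/def2-SVP in the gas phase, in electronic energy, between the minima at the two ends of the path.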